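Every bond stays in place on both sides of this step, and the two ends are drawn alike. Here is the molecule: `[c:3]1([n:1]([n:7]nc1-c1ccccc1)-[c:4]1[c:8]([Cl:5])cc(c[c:2]1[Cl:6])C(F)(F)F)[NH2:9]`. A five-membered ring with three nitrogens joins a benzene ring, and the moving part is N1-C4, the bond between them. A trifluoromethyl group sits on the benzene ring opposite C4, and a phenyl ring sits on the carbon beside C3. The step is a rotation around the bond between two aromatic rings, through the plane. What flanks that bond? Around N1-C4, C3 bears an amino group, N7 is bare, C2 bears a chlorine and C8 bears a chlorine. Geometries and energies were computed with the neural network potential OrbMol v2.

Before any number existed, a forecaster studied the drawing and reasoned that the two chlorines kept the rings from lying flat at rest, with the amino group on C3 pressing against Cl5 and the bare N7 offering only its lone pair to Cl6, a milder but still repulsive contact. Conjugation across N1-C4 seemed too weak to compete, and the electron-poor benzene ring stood to gain little from it. The forecaster therefore pictured a nearly perpendicular start, tipped a little by the amino group, which was larger than N7, and by H9 leaning toward a chlorine. In the flat form, the amino nitrogen and Cl5 seemed forced far inside their contact distance, while Cl6 pressed on the lone pair of N7. Relief seemed available from the wide outer angles of the five-membered ring, from the amino group bending and turning its hydrogens, and from N1-C4 bending in plane with the chlorines bowing outward. Even so, the two large chlorines and the amino group promised a tall barrier, though the forecaster placed it below that of a comparable six-membered biaryl, thanks to the splayed geometry and the lone-pair side.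

What did the calculation find? The twist of one ring against the other goes from about 75° in the form it leaves to 5° at the saddle point and to about 75° in the form it reaches. The guess of 81° for the twist at the start was about 6° too wide. The potential imitates ωB97M-V in def2-TZVPD. Which atoms meet at the top of the climb? At the transition state C3 faces C8 and N7 faces C2. Where C3 passes C8, H9···Cl5 closes to 2.30 Å at the saddle point, and where N7 passes C2, N7···Cl6 closes to 2.71 Å at the saddle. What happens at the bond itself? N1-C4 runs from 1.41 Å in the form it leaves to 1.43 Å in the transition state and to 1.41 Å in the form it reaches. In the form it leaves the angle N7-N1-C4 is 121°, at the transition state 114°, in the form it reaches 121°. The torsion C3-N1-C4-C2 is -179° in the transition structure. How much does the passage cost you? The measure is gas-phase electronic energy, from the first minimum. The path climbs to a saddle point 28.2 kcal/mol above the start. A single starting conformer stands behind the barrier. For the barrier the guess was 20.0 kcal/mol, 8.2 kcal/mol too low. And where does the path finish? The end lies at 0.1 kcal/mol against the start, which counts as level. Is there another way round? One ring is symmetric about the axis in the drawing, so a turn in the opposite sense brings equivalent atoms together; it was not computed.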